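`C[N-:2][N+:9]#[C:1]c1ccc(F)cc1.COC[C:4]#[CH:6]>>COC[c:4]1[n:2](C)[n:9][c:1](-c2ccc(F)cc2)[cH:6]1`

`C[N-:2][N+:9]#[C:1]c1ccc(F)cc1.c1csc([C:4]#[CH:6])c1>>C[n:2]1[n:9][c:1](-c2ccc(F)cc2)[cH:6][c:4]1-c1cccs1`

Read from left to right, both reactions drawn here are of one class: each is a 1,3-dipolar cycloaddition of a nitrile imine to an alkyne.

The methoxymethyl member and the 2-thienyl member start from the same dipole and join up in the same way. The dipole is a nitrile imine: a methyl group sits on N2, N9 stands in the middle, and C1 at the other end carries a phenyl ring with fluorine para to C1. The partner in each member is a terminal alkyne, with a hydrogen on C6 and the varied group on C4.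

In both reactions two bonds form: C1-C6 and N2-C4. No bond is drawn as breaking. The triple bonds C1-N9 and C6-C4 of the starting materials become bonds of the new ring.

The one thing changed from member to member is the group on C4. In the methoxymethyl member it is a methylene joined to an oxygen, and that oxygen carries a methyl group. In the 2-thienyl member it is a thiophene ring, attached through the ring carbon next to sulfur. In each case the group sits directly on C4, an atom of a forming bond, and takes no new bond of its own.

Each product is a pyrazole, a five-membered ring of C1, N9, N2, C4 and C6. N2 bears the methyl group, C4 the varied group, C6 its hydrogen and C1 the fluorophenyl ring.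

A barrier means, for both members, the height above the separated molecules; every barrier below is an electronic energy in the gas phase; both levels use one set of geometries, optimised at B3LYP-D3(BJ)/def2-SVP; which barrier is the lower is said only for gaps over 1.0 kcal/mol.

At M06-2X/def2-TZVP one finds a barrier of 6.9 kcal/mol for the methoxymethyl member and of 7.6 kcal/mol for the 2-thienyl member: the two lie 0.7 kcal/mol apart, too close to call.

For the methoxymethyl member the barrier at ωB97M-V/def2-TZVP is 5.3 kcal/mol, for the 2-thienyl member it is 6.7 kcal/mol, a gap of 1.4 kcal/mol with the methoxymethyl member as the lower.

With the change of level the methoxymethyl member's barrier moves by -1.6 kcal/mol and the 2-thienyl member's by -0.9 kcal/mol; the gap between the two, counted as the 2-thienyl member's barrier less the methoxymethyl member's, changes from +0.7 kcal/mol to +1.4 kcal/mol, by 0.7 kcal/mol.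

Across 97 counted pairs of 120 reactions in this class, a gap moves by 0.2 kcal/mol in the median where a barrier moves by 1.6 kcal/mol (sizes alone), and by 0.6 kcal/mol or less in eight pairs of ten; among the 60 pairs with a called gap at M06-2X/def2-TZVP the order is the same at ωB97M-V/def2-TZVP for 56, the other way round for none and too close to call for 4; the count takes in this pair too.

Where a further pair of the class comes in, the gap at M06-2X/def2-TZVP stands for the gap at ωB97M-V/def2-TZVP, give or take 0.6 kcal/mol in eight cases of ten; against a gap's 0.2 kcal/mol, a barrier's own median move is 1.6 kcal/mol: twice as much or more; how true either level is lies outside these numbers.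

This pair's gap moves by 0.7 kcal/mol, beyond the allowance of 0.6 kcal/mol; at M06-2X/def2-TZVP the two are too close to call; at ωB97M-V/def2-TZVP the methoxymethyl member has the lower barrier.

How often such an estimate holds was counted on some computed cases of the class; for further cases it may hold less often.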